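Which bonds have to be made and broken in `CN(C)C(=O)[CH:3]=[N+:2]=[N-:7].NC(=O)[CH:1]=[CH2:6]>>CN(C)C(=O)[C@@H:3]1[N:2]=[N:7][C@H:1](C(N)=O)[CH2:6]1`, and where does the barrier of this step stand among steps of its class?

The step drawn here, read from left to right, is a 1,3-dipolar cycloaddition of a diazo compound to an alkene.

Two bonds have to be made: C3-C6 forms and N7-C1 forms. No bond between the labelled atoms breaks. C3-N2 drops to a single bond, and C6-C1 drops to a single bond. N2-N7 is drawn as a double bond on both sides of the arrow.

The diazo compound is `CN(C)C(=O)[CH:3]=[N+:2]=[N-:7]`. Its reacting chain runs C3, N2, N7. C3 carries one hydrogen and the carbonyl carbon of a dimethylamide group. N2 in the middle of the chain has a formal positive charge, and the terminal atom N7 has a formal negative charge and carries no other substituent.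

The alkene is `[CH2:6]=[CH:1]C(N)=O`. C1 carries one hydrogen and the carbonyl carbon of a primary amide group, and C6 is the methylene end. The new bonds therefore join the carbon end of the diazo chain to the methylene end of the alkene, and the terminal nitrogen to the carbon that bears the primary amide group. At the saddle point the reacting atoms C3, N2, N7, C1 and C6 form a ring of five atoms.

The product, `CN(C)C(=O)[C@H:3]1[CH2:6][C@@H:1](C(N)=O)[N:7]=[N:2]1`, has a new five-membered ring with two adjacent nitrogen atoms and no formal charges. In that ring, C3 now bears the dimethylamide group and one hydrogen, and C1 bears the primary amide group and one hydrogen. Both carbons are drawn as stereocentres, with the methylene carbon C6 between them.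

Counted from the separated molecules: electronic energies, gas phase, geometries from B3LYP-D3(BJ)/def2-SVP throughout. From B3LYP-D3(BJ)/def2-SVP to ωB97M-V/def2-TZVP this step's barrier goes from 7.2 kcal/mol to 13.1 kcal/mol: by +5.9 kcal/mol. Its class, 633 steps computed alike, has a median of +4.0 kcal/mol for that change, with eight of ten from +3.2 kcal/mol to +5.8 kcal/mol: this step lies over the upper end of that span. A next step of this class computed alike: its barrier at B3LYP-D3(BJ)/def2-SVP plus the class's median, give or take 1.8 kcal/mol, is what to expect at ωB97M-V/def2-TZVP: it held in eight of ten or more of these steps. This step's own sum, 11.2 kcal/mol, misses its barrier at ωB97M-V/def2-TZVP by 1.9 kcal/mol: more than the allowance.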